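The reactant `COC[C:1](/[CH:8]=[N:3]/C)=[CH:4]/[O:6][C:2](C)=O` has an acetyl group on O6, and C2 is the carbonyl carbon of that acetyl group. O6 is also bonded to C4, and C4 is double-bonded to C1. C1 carries a methoxymethyl group and is bonded to C8, the carbon of an imine. N3, the imine nitrogen, carries a methyl group.

What does the drawing change? The reaction is `COC[C:1](/[CH:8]=[N:3]/C)=[CH:4]/[O:6][C:2](C)=O>>COC/[C:1](=[CH:8]/[N:3](C)[C:2](C)=O)[CH:4]=[O:6]`. The step drawn here, read from left to right, is a 1,5-shift of an acyl group from oxygen to nitrogen. N3-C2 forms and O6-C2 breaks. C8-C1 and C4-O6 each rise to a double bond, while N3-C8 and C1-C4 each drop to a single bond.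

What barrier would these structures alone suggest? The forecaster reasoned that N3 would attack C2 as a moderately good neutral nucleophile. The forecaster pictured a compact cyclic transition state with a tetrahedral-like C2 and O6 still partly bonded. It expected the geometric constraint and the partial charge separation at C2 to hold the barrier up.

And the energy of the whole step? The forecaster reasoned that the new carbon-oxygen double bond at C4 would be a strong driving force. It thought the amide-type link at N3 would gain stabilisation over the old ester. The forecaster judged the change from imine to push-pull enamine roughly neutral. The forecaster concluded that the step should run clearly downhill.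

How high is the climb in the calculation? The level is ωB97M-V/def2-TZVP//B3LYP-D3(BJ)/def2-SVP in the gas phase and the energies are given in electronic energy, unless something else is named; a barrier is counted from the reactant at its lowest located minimum. Counted that way, the step has a 14.0 kcal/mol barrier in electronic energy above the reactant at its lowest located minimum at ωB97M-V/def2-TZVP//B3LYP-D3(BJ)/def2-SVP in the gas phase. Concerning the height of that climb, the blind forecast of 27.0 kcal/mol for the barrier in electronic energy above the reactant at its lowest located minimum at ωB97M-V/def2-TZVP//B3LYP-D3(BJ)/def2-SVP in the gas phase was 13.0 kcal/mol too high.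

What do the other kinds of energy give? With zero-point energy, the step has a 14.0 kcal/mol barrier in electronic energy with zero-point energy above the reactant at its lowest located minimum at ωB97M-V/def2-TZVP//B3LYP-D3(BJ)/def2-SVP in the gas phase. Enthalpy comes next, with a 13.1 kcal/mol barrier in enthalpy above the reactant at its lowest located minimum at ωB97M-V/def2-TZVP//B3LYP-D3(BJ)/def2-SVP in the gas phase. The free energy follows, with a 16.3 kcal/mol barrier in free energy (harmonic, 1 atm) above the reactant at its lowest located minimum at ωB97M-V/def2-TZVP//B3LYP-D3(BJ)/def2-SVP in the gas phase. Going from electronic energy to free energy (harmonic, 1 atm) at B3LYP-D3(BJ)/def2-SVP in the gas phase raises the barrier, counted from the reactant at its lowest located minimum, by 2.3 kcal/mol. Grimme's treatment of the low modes gives a 15.7 kcal/mol barrier in free energy (low modes after Grimme, 1 atm) above the reactant at its lowest located minimum at ωB97M-V/def2-TZVP//B3LYP-D3(BJ)/def2-SVP in the gas phase.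

A standard state names the reference of a free energy: a fixed molar concentration for a dissolved species, a fixed pressure for a gas. On the molar footing the harmonic treatment gives a 16.3 kcal/mol barrier in free energy (harmonic, 1 M) above the reactant at its lowest located minimum at ωB97M-V/def2-TZVP//B3LYP-D3(BJ)/def2-SVP in the gas phase. The low-mode treatment gives a 15.7 kcal/mol barrier in free energy (low modes after Grimme, 1 M) above the reactant at its lowest located minimum at ωB97M-V/def2-TZVP//B3LYP-D3(BJ)/def2-SVP in the gas phase.

From where is the climb counted? So far the count has begun at the reactant's lowest minimum. The path has a starting point of its own, and from there the calculation has a 10.8 kcal/mol barrier in electronic energy above the minimum at the reactant end of the path at ωB97M-V/def2-TZVP//B3LYP-D3(BJ)/def2-SVP in the gas phase.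

Where does the step lead? The step shows a -2.5 kcal/mol reaction energy in electronic energy between the minima at the two ends of the path at ωB97M-V/def2-TZVP//B3LYP-D3(BJ)/def2-SVP in the gas phase. The same path shows a -4.9 kcal/mol reaction energy in electronic energy between the minima at the two ends of the path at B3LYP-D3(BJ)/def2-SVP in the gas phase. The calculation also finds a -6.4 kcal/mol reaction energy in electronic energy between the separate, relaxed molecules of the two sides at ωB97M-V/def2-TZVP//B3LYP-D3(BJ)/def2-SVP in the gas phase. The blind forecast of -14.0 kcal/mol for the reaction energy in electronic energy between the separate, relaxed molecules of the two sides at ωB97M-V/def2-TZVP//B3LYP-D3(BJ)/def2-SVP in the gas phase was 7.6 kcal/mol too low.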